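In `COC(=O)Oc1ccc([C:6]#[N+:3][S-:4])cc1.Cl[C:1]#[CH:8]>>COC(=O)Oc1ccc(-[c:6]2[n:3][s:4][cH:8][c:1]2Cl)cc1` two bonds have to be made, C6-C1 and S4-C8, and no bond has to be broken outright. The step drawn here, read from left to right, is a 1,3-dipolar cycloaddition of a nitrile sulfide to an alkyne. The nitrile sulfide `COC(=O)Oc1ccc([C:6]#[N+:3][S-:4])cc1` is a chain of three atoms: C6 is triply bonded to N3, which carries the formal positive charge, and N3 is singly bonded to S4, which carries the formal negative charge. C6 bears a benzene ring, and the position para to C6 on that ring carries the oxygen of a methyl carbonate group. The alkyne `Cl[C:1]#[CH:8]` is chloroacetylene, with a triple bond between C1, which bears the chlorine, and C8, which bears the hydrogen. The product `COC(=O)Oc1ccc(-[c:6]2[n:3][s:4][cH:8][c:1]2Cl)cc1` has a five-membered ring of C6, N3, S4, C8 and C1, an isothiazole, and neither N3 nor S4 carries a formal charge in it. C6-N3 and C1-C8, both triple as drawn in the reactants, are bonds of that ring. The chlorine on C1 stands next to the aryl-bearing C6, and the hydrogen on C8 next to S4. The level is B3LYP-D3(BJ)/def2-SVP throughout, and the kind of energy is electronic; the structures are the gas-phase ones throughout, and a solvent model is laid on them in single-point calculations; as its zero a barrier has the separated molecules. For this step the calculation gives a barrier of 8.4 kcal/mol in the gas phase and of 10.9 kcal/mol in a conductor-like polarizable continuum model of acetonitrile, a shift of +2.5 kcal/mol with the change of medium. Across the 413 steps counted in this class, the median of the shifts is +2.5 kcal/mol, and +1.9 kcal/mol to +3.8 kcal/mol is the span of eight in ten; this step belongs to those counted and lies within that span. Should a further step of the class come up, add 2.5 kcal/mol to its barrier in the gas phase to estimate the one in the conductor-like model of acetonitrile; that estimate has a margin of 1.3 kcal/mol (so far does the span reach from its median); the margin speaks of the shift alone and leaves open whether the continuum model is right; at 1.3 kcal/mol the margin is over half of the median's 2.5 kcal/mol: the rule says which way the barrier shifts rather than how far. For the step at hand, 8.4 kcal/mol plus 2.5 kcal/mol gives 10.9 kcal/mol, the very value computed in the conductor-like model of acetonitrile, to the tenth; the barrier in the gas phase, left as it is, lies 2.5 kcal/mol from the value computed in the conductor-like model of acetonitrile.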